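`O=[C:8]1[CH2:5][C@:4](c2ccccc2)(C2CC2)[O:3]1`

You have four bonds to keep your eye on here, C5-C8, C4-O3, C5-C4 and O3-C8, and all four stand in the reaction as drawn: `O=[C:8]1[CH2:5][C@:4](c2ccccc2)(C2CC2)[O:3]1>>O=[C:8]=[O:3].c1ccc([C:4](C2CC2)=[CH2:5])cc1`. As drawn, from left to right, this step is a loss of carbon dioxide from a beta-lactone ([2+2] cycloreversion to an alkene). What does the reactant look like? It is one molecule, and its four-membered ring is made of the atoms O3, C8, C5 and C4, in that order around the ring. Now take these atoms one at a time. C8 is the carbonyl carbon: beside its ring bonds to O3 and C5 it carries a doubly bonded oxygen that bears no label. O3 is the ring oxygen, with C8 on one side and C4 on the other. C5 is a methylene carbon with two hydrogens. And C4? It is a stereocentre with four different neighbours: O3, C5, a phenyl group and a cyclopropyl group. Which bonds go? C5-C8 breaks and C4-O3 breaks, and you can see that these two lie opposite each other in the ring. What of the other two ring bonds? C5-C4 rises to a double bond, and O3-C8 rises to a double bond. No hydrogen moves, and the phenyl ring and the cyclopropyl ring are drawn alike on both sides. What do you have at the end? Two molecules: carbon dioxide, in which C8 bears two doubly bonded oxygens, and an alkene with a new double bond, whose C5 is a terminal methylene end and whose C4 is no longer a stereocentre. Electronic energies in the gas phase, barriers from the reactant at its lowest located minimum; both levels on geometries from B3LYP-D3(BJ)/def2-SVP. From B3LYP/def2-SVP to B3LYP-D3(BJ)/def2-SVP this step's barrier goes from 30.5 kcal/mol to 29.6 kcal/mol: by -0.9 kcal/mol. The class's own record, 166 steps computed alike: a median move of -0.8 kcal/mol, eight of ten from -1.3 kcal/mol to -0.5 kcal/mol: this step lies inside that span. Add the class's median to a barrier at B3LYP/def2-SVP: in eight of ten or more of these steps the sum lay within 0.5 kcal/mol of the barrier at B3LYP-D3(BJ)/def2-SVP; on a next step of the class allow for as much. Held against this step: the sum, 29.7 kcal/mol, lies 0.1 kcal/mol from the barrier at B3LYP-D3(BJ)/def2-SVP, 29.6 kcal/mol: inside the allowance.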